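Which bonds have to be made and broken here, and between which labelled atoms: `C[Si](C)(C)C[C:5]1=[C:8](C(F)(F)F)[CH2:3][C:7](=[O:6])[CH2:9]1>>C[Si](C)(C)C[C:5]([C:8](C(F)(F)F)=[CH2:3])=[CH2:9].[C-:7]#[O+:6]`? The step drawn here, read from left to right, is a cheletropic loss of carbon monoxide from a cyclic ketone to a diene.

Begin with the reactant, `C[Si](C)(C)C[C:5]1=[C:8](C(F)(F)F)[CH2:3][C:7](=[O:6])[CH2:9]1`. You are looking at a five-membered ring of C5, C8, C3, C7 and C9, with one carbon-carbon double bond, C8-C5, and a ketone at C7, whose oxygen is O6. What sits at each ring atom? C3 and C9 are methylene carbons: C3 links C8 to C7, and C9 links C5 to C7. C8 bears the trifluoromethyl group, C5 bears a trimethylsilylmethyl group, and neither of these two carries a hydrogen. C7 is bonded to C3, C9 and O6 and to nothing else.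

What has to go? C3-C7 breaks and C9-C7 breaks, two bonds that share C7. That carbon departs with O6 as `[C-:7]#[O+:6]`, where C7-O6 is drawn as a triple bond, with a formal negative charge on C7 and a formal positive charge on O6.

And what is made? Between atoms that were apart in the reactant, nothing is. The new bonding lies in the four carbons that stay behind. C3-C8 rises to a double bond. C5-C9 rises to a double bond. C8-C5 drops to a single bond. The diene `[CH2:9]=[C:5](C[Si](C)(C)C)[C:8](=[CH2:3])C(F)(F)F` is the open chain C3, C8, C5, C9, with C3 and C9 as its two methylene ends.

The level is B3LYP-D3(BJ)/def2-SVP throughout, and the kind of energy is electronic; as its zero a barrier has the reactant at its lowest located minimum; nothing was optimised in a solvent model: the gas-phase geometries are kept, and the energy in such a model is computed on them as they are. For this step the calculation gives a barrier of 56.4 kcal/mol in the gas phase and of 57.8 kcal/mol in a conductor-like polarizable continuum model of toluene; that makes a shift of +1.4 kcal/mol. Taking the 453 counted steps of the class together, the median shift of the barrier is +1.1 kcal/mol; eight of ten lie between +0.6 kcal/mol and +1.4 kcal/mol; this step is one of the counted; it lies at the upper edge of that span. With a further step of the class in view, the class's rule gives that step's barrier in the conductor-like model of toluene as the one in the gas phase plus 1.1 kcal/mol; the margin that goes with the estimate is 0.5 kcal/mol, the span's greatest distance from the median; the margin takes up the spread of the shift: how near a continuum model comes to a real solvent is another matter. Carried out on this step, the rule gives 56.4 kcal/mol plus 1.1 kcal/mol, that is 57.5 kcal/mol; in the conductor-like model of toluene the calculation finds 57.8 kcal/mol, and that leaves 0.3 kcal/mol, inside the margin; with nothing added the gap would be 1.4 kcal/mol.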